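Take `CC(C)C[C:6]1=[CH:5][C:8](C)(C)[S:3][CH:2]=[CH:1]1>>CC(C)C/[C:6]([CH:5]=[C:8](C)C)=[CH:1]/[CH:2]=[S:3]` and ask which bonds between labelled atoms have to be made and broken: what becomes of S3-C8, of S3-C2, of C8-C5?

The step drawn here, read from left to right, is a six-electron ring opening of a 2H-thiopyran, in which the bond from sulfur to the saturated ring carbon breaks, to an open-chain thiocarbonyl compound with a cis middle double bond.

What do you have on the left? You have a six-membered ring with one sulfur atom in it. In that ring S3 is bonded to C8 and to C2, and double bonds stand at C5-C6 and C1-C2, joined through the single bond C6-C1. What breaks? S3-C8 is lost, and you will find no bond on the right between atoms that stood apart on the left. What is new on the right? S3-C2 rises to a double bond, which gives the thiocarbonyl end of the chain. C8-C5 rises to a double bond, and C6-C1 rises to a double bond as well. C5-C6 drops to a single bond, as does C1-C2. And what sits at these atoms? C8 carries two methyl groups, and C6 carries an isobutyl group, which makes C6 the branch point of the open chain. C5, C1 and C2 carry one hydrogen each. On the right, S3 is a terminal atom with C2 as its one partner.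

The geometries come from B3LYP-D3(BJ)/def2-SVP and stay the same at both levels; the comparison is of electronic energies in the gas phase; each reaction energy is taken between the reactant and the product, each at its lowest located minimum.

The reaction energy of this step is 11.6 kcal/mol at B3LYP/def2-SVP, 14.5 kcal/mol at B3LYP-D3(BJ)/def2-SVP: the reaction energy shifts by +2.9 kcal/mol.

For this class (290 counted steps), the shift has its median at +2.7 kcal/mol; +1.4 kcal/mol to +4.0 kcal/mol holds eight of ten; this step is among those counted and lies inside that span.

As to a further step of the class, the reaction energy at B3LYP-D3(BJ)/def2-SVP is estimated as the one at B3LYP/def2-SVP plus 2.7 kcal/mol, usually to within 1.3 kcal/mol (how far that span reaches from its median); what the margin covers is the shift's spread among the counted steps, not the error of either level.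

Worked on this step, 11.6 kcal/mol plus 2.7 kcal/mol makes 14.3 kcal/mol, where B3LYP-D3(BJ)/def2-SVP gives 14.5 kcal/mol; the difference, 0.2 kcal/mol, is inside the margin.

How often such an estimate holds was counted on some computed cases of the class; for further cases it may hold less often.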